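The reaction of the ethyl member is drawn as `CC[N:4]=[N+:1]=[N-:2].C[C:8](C1CCC1)=[CH2:5]>>CC[N:4]1[N:1]=[N:2][C@@:8](C)(C2CCC2)[CH2:5]1`. Here N4 of the azide carries the ethyl group, C8 of the alkene carries a methyl group and a cyclobutyl ring, and C5 is a bare methylene end. The two new bonds are N4-C5 and N2-C8, and they close a ring of five atoms. The cyanomethyl member starts from the azide `N#CC[N:4]=[N+:1]=[N-:2]` and meets the same alkene, `C=C(C)C1CCC1`. The change sits on N4, an atom that forms one of the two new bonds, and the cyano group stands one carbon away from that atom.

The forecaster reasoned that an alkene with two alkyl groups and no acceptor would react mainly through its occupied orbital and the empty orbital of the azide. The forecaster expected the cyano group to pull electron density out of the azide and to lower that empty orbital. The ethyl group was thought to be a mild donor that would give a slightly less reactive azide. The forecaster judged the two groups alike in size at N4, and it expected no offsetting penalty. The effect should be weakened by the saturated carbon between the cyano group and N4, yet it should still be real. The forecaster expected the cyanomethyl member to have the lower barrier, and it guessed a size for the gap.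

The level is ωB97M-V/def2-TZVP//B3LYP-D3(BJ)/def2-SVP in the gas phase, the energies are given in electronic energy and a barrier is counted from the separated molecules, unless something else is named. On the order of the two members, the blind forecast that the cyanomethyl member would have the lower barrier holds: the barrier in electronic energy above the separated molecules at ωB97M-V/def2-TZVP//B3LYP-D3(BJ)/def2-SVP in the gas phase for the cyanomethyl member, 18.9 kcal/mol, is lower than that for the ethyl member, 21.0 kcal/mol. The blind forecast of 2.0 kcal/mol for the gap by which the cyanomethyl member would lie below the other, both barriers taken in electronic energy above the separated molecules at ωB97M-V/def2-TZVP//B3LYP-D3(BJ)/def2-SVP in the gas phase, came out 0.1 kcal/mol too small, which counts as a hit. In the calculation, the barrier in electronic energy above the separated molecules at ωB97M-V/def2-TZVP//B3LYP-D3(BJ)/def2-SVP in the gas phase of the ethyl member lies 2.1 kcal/mol above that of the cyanomethyl member.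

The products are `CCN1C[C@](C)(C2CCC2)N=N1` for the ethyl member and `C[C@@]1(C2CCC2)CN(CC#N)N=N1` for the cyanomethyl member. Where the step ends, the reaction energy in electronic energy between the separate, relaxed molecules of the two sides at ωB97M-V/def2-TZVP//B3LYP-D3(BJ)/def2-SVP in the gas phase for the ethyl member, -32.8 kcal/mol, is higher than that for the cyanomethyl member, -36.3 kcal/mol.

What do the two transition states look like? At each of them the reacting atoms form a ring of five atoms, with N4-C5 and N2-C8 as the forming bonds. The bond orders are of Wiberg's kind, in the IAO basis and the charges are IAO charges, at B3LYP-D3(BJ)/def2-SVP. The transition state is early in both members. The two members are about the same in the mean share of their change in bond order that the two forming bonds have made, the charge on N4, the charge on C5, the charge on C8 and the synchronicity, all at the transition state. The terminal nitrogen N2 closes onto C8, and its charge is the next thing to ask about. The charge on N2 at the transition state of the ethyl member, -0.19 e, is more negative than that at the transition state of the cyanomethyl member, -0.15 e. Does the charge on N2 go along with the barrier here?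

In this pair the lower barrier in electronic energy above the separated molecules at ωB97M-V/def2-TZVP//B3LYP-D3(BJ)/def2-SVP in the gas phase goes with the less negative charge on N2 at the transition state.

One further comparison remains. The barrier in electronic energy above the separated molecules at B3LYP-D3(BJ)/def2-SVP in the gas phase for the cyanomethyl member, 12.2 kcal/mol, is lower than that for the ethyl member, 14.6 kcal/mol.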